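`C/[C:9]([N:7]=[N+:3]=[N-:4])=[N:1]\c1ccc(C=O)cc1`

What changes in this ring closure when the group on the benzene ring is swapped for another?

Let us start with that one position. It is the ring carbon opposite the carbon that carries N1, and four groups are tried there: formyl, ethoxy, ethyl and 2-fluorophenyl. As open azides the four molecules read `C/[C:9]([N:7]=[N+:3]=[N-:4])=[N:1]\c1ccc(C=O)cc1`, `CCOc1ccc(/[N:1]=[C:9](\C)[N:7]=[N+:3]=[N-:4])cc1`, `CCc1ccc(/[N:1]=[C:9](\C)[N:7]=[N+:3]=[N-:4])cc1` and `C/[C:9]([N:7]=[N+:3]=[N-:4])=[N:1]\c1ccc(-c2ccccc2F)cc1`. Everything else is shared: a benzene ring on N1, N1 double-bonded to C9, a methyl group on C9, and an azide chain running from C9 through N7 and N3 to N4. As drawn, N3 carries a formal positive charge and N4 a formal negative one.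

Now take what happens in all of them, with the formyl case as the example: `C/[C:9]([N:7]=[N+:3]=[N-:4])=[N:1]\c1ccc(C=O)cc1>>C[c:9]1[n:7][n:3][n:4][n:1]1-c1ccc(C=O)cc1`. N4, the open end of the azide chain, reaches N1, and the bond N1-N4 forms. That is the one new bond, and no bond breaks. C9-N7, N1-C9, N3-N7 and N3-N4 stay in place as bonds, each changing in order. The product, `Cc1nnnn1-c1ccc(C=O)cc1`, carries a five-membered ring of one carbon and four nitrogens, and its drawing shows no formal charges.

How do the four groups sort as drawn? Each sits across the benzene ring from N1, and none touches N1, C9, N7, N3 or N4. The ethoxy group joins the ring through oxygen, and the other three join through carbon. Among those three, the formyl carbon bears a double bond to oxygen and a hydrogen, the ethyl carbon has single bonds alone, and the 2-fluorophenyl group joins through a carbon of a second benzene ring, with fluorine on the carbon next to that junction.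

That leaves some questions open. How high is the barrier to closure in each member? What energy separates the open azide from the closed ring? And how far has the new bond come at the transition state?

One convention comes before any number: what follows is electronic energy at ωB97M-V/def2-TZVP on geometries from B3LYP-D3(BJ)/def2-SVP in the gas phase wherever nothing else is named, with each barrier counted from the minimum at the reactant end of the path. Begin with the formyl and ethoxy azides. The barrier in electronic energy above the minimum at the reactant end of the path at ωB97M-V/def2-TZVP//B3LYP-D3(BJ)/def2-SVP in the gas phase for the formyl member, 15.5 kcal/mol, is higher than that for the ethoxy member, 14.4 kcal/mol. Turning to the other two groups, the barrier in electronic energy above the minimum at the reactant end of the path at ωB97M-V/def2-TZVP//B3LYP-D3(BJ)/def2-SVP in the gas phase for the ethyl member, 14.7 kcal/mol, and that for the 2-fluorophenyl member, 14.9 kcal/mol, are about the same. Over all four, the calculation arrives at a range of 1.1 kcal/mol between the lowest and the highest value of the barrier in electronic energy above the minimum at the reactant end of the path at ωB97M-V/def2-TZVP//B3LYP-D3(BJ)/def2-SVP in the gas phase in the series.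

Which other quantity changes from member to member alongside the barrier? We can take one at a time, beginning with the two ends of the path, the open azide and the closed ring. Closing the ring comes with a reaction energy of -16.3 kcal/mol in electronic energy between the minima at the two ends of the path at ωB97M-V/def2-TZVP//B3LYP-D3(BJ)/def2-SVP in the gas phase for the formyl member. Next stands a reaction energy of -19.6 kcal/mol in electronic energy between the minima at the two ends of the path at ωB97M-V/def2-TZVP//B3LYP-D3(BJ)/def2-SVP in the gas phase for the ethoxy member. The calculation then has a reaction energy of -18.8 kcal/mol in electronic energy between the minima at the two ends of the path at ωB97M-V/def2-TZVP//B3LYP-D3(BJ)/def2-SVP in the gas phase for the ethyl member. Beside these stands a reaction energy of -18.1 kcal/mol in electronic energy between the minima at the two ends of the path at ωB97M-V/def2-TZVP//B3LYP-D3(BJ)/def2-SVP in the gas phase for the 2-fluorophenyl member.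

Now look at the transition state itself. How wide is the gap between the two nitrogens that are joining? The optimised structures have N1-N4 at 2.14 Å at the transition state of the formyl member and N1-N4 at 2.18 Å at the transition state of the ethoxy member. Next come N1-N4 at 2.17 Å at the transition state of the ethyl member and N1-N4 at 2.17 Å at the transition state of the 2-fluorophenyl member.

A distance is one measure of the new bond, and a bond order is another. By bond order is meant the Wiberg bond order in the IAO basis, at B3LYP-D3(BJ)/def2-SVP. How far has the new bond come on that second measure? N1-N4 has covered 26% of the way to its product bond order at the transition state of the formyl member, and N1-N4 has covered 24% of the way to its product bond order at the transition state of the ethoxy member. Next, N1-N4 has covered 24% of the way to its product bond order at the transition state of the ethyl member, and N1-N4 has covered 24% of the way to its product bond order at the transition state of the 2-fluorophenyl member.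

Where on the path, then, does the saddle point stand? The transition state is early in all four members.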